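Let us look at what is drawn on the board: `C/[CH:2]=[CH:1]/[CH:4]=[CH2:5].CN(C)C(=O)C[CH:9]=[O:3]>>CN(C)C(=O)C[C@@H:9]1[CH2:5][CH:4]=[CH:1][C@H:2](C)[O:3]1`. On the diene `[CH2:5]=[CH:4]/[CH:1]=[CH:2]/C`, C2 carries a methyl group and C5 is a bare methylene end. On the aldehyde `CN(C)C(=O)C[CH:9]=[O:3]`, C9 is the carbonyl carbon and O3 its oxygen, and C9 carries a methylene that holds a dimethylcarbamoyl group. Two bonds form, C5-C9 and C2-O3, and a ring closes.

We now change one thing and take the aldehyde `[O:3]=[CH:9]Cc1cccnc1`, where a 3-pyridyl ring stands in place of the dimethylcarbamoyl group. The diene stays as it is. In both aldehydes the group sits on the methylene joined to C9, one atom away from a carbon that gains a bond.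

What should that change do? The forecaster reasoned that a ring attached through a saturated carbon would act only as a mild inductive group. It reasoned that the dimethylcarbamoyl group would be a stronger inductive acceptor and would make C9 more electrophilic toward C5. It reasoned that the amide oxygen could also orient toward the diene for an electrostatic contact. The forecaster expected the dimethylcarbamoyl member to have the lower barrier, and it guessed a size for the gap.

The level is ωB97M-V/def2-TZVP//B3LYP-D3(BJ)/def2-SVP in the gas phase, the energies are given in electronic energy and a barrier is counted from the separated molecules, unless something else is named. The blind forecast that the dimethylcarbamoyl member would have the lower barrier does not hold: the barrier in electronic energy above the separated molecules at ωB97M-V/def2-TZVP//B3LYP-D3(BJ)/def2-SVP in the gas phase for the dimethylcarbamoyl member, 21.5 kcal/mol, is higher than that for the 3-pyridyl member, 19.8 kcal/mol. On the size of the gap, the blind forecast of 1.5 kcal/mol for the gap by which the dimethylcarbamoyl member would lie below the other, both barriers taken in electronic energy above the separated molecules at ωB97M-V/def2-TZVP//B3LYP-D3(BJ)/def2-SVP in the gas phase, came out 3.2 kcal/mol too large. Setting the two members side by side in the calculation, the barrier in electronic energy above the separated molecules at ωB97M-V/def2-TZVP//B3LYP-D3(BJ)/def2-SVP in the gas phase of the 3-pyridyl member lies 1.7 kcal/mol below that of the dimethylcarbamoyl member.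

Now we go to the transition states, where the reacting atoms form a ring of six atoms, endo in each member. The changed group stands one atom away from C9. The bond to ask about now is C5-C9, and then C2-O3. The optimised structures have lengths of 1.99 Å for C5-C9 and 2.10 Å for C2-O3 at the transition state of the dimethylcarbamoyl member, and lengths of 1.97 Å for C5-C9 and 2.13 Å for C2-O3 at the transition state of the 3-pyridyl member. By bond order is meant the Wiberg bond order in the IAO basis, at B3LYP-D3(BJ)/def2-SVP. The two members are about the same in the C5-C9 distance, the share of its change in bond order that C5-C9 has made and the share of its change in bond order that C2-O3 has made, all at the transition state.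

We can also hold the two new bonds against each other within each member. At the transition state of the dimethylcarbamoyl member, C5-C9 is further along than C2-O3. At the transition state of the 3-pyridyl member, C5-C9 is further along than C2-O3. As for the place on the path, the transition state is central in both members.

At the end of the step stand the ring products `C[C@H]1C=CC[C@@H](CC(=O)N(C)C)O1` and `C[C@H]1C=CC[C@@H](Cc2cccnc2)O1`. The reaction energy in electronic energy between the separate, relaxed molecules of the two sides at ωB97M-V/def2-TZVP//B3LYP-D3(BJ)/def2-SVP in the gas phase for the dimethylcarbamoyl member, -29.8 kcal/mol, and that for the 3-pyridyl member, -30.4 kcal/mol, are about the same. For a second view of the two barriers, the barrier in electronic energy above the separated molecules at B3LYP-D3(BJ)/def2-SVP in the gas phase for the dimethylcarbamoyl member, 16.4 kcal/mol, is higher than that for the 3-pyridyl member, 13.8 kcal/mol.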